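I start at the bond that turns, a single link from a ring nitrogen to a benzene carbon. In `[c:5]1([Cl:1])[c:4](-[n:2]2[n:9]nc([c:6]2[CH3:8])CC)[c:7](cc(c1)C(F)(F)F)[Cl:3]`, compound P, that link is N2-C4. In `O(CC)C(=O)c1nn(CC)c(c2c1[c:14]([CH3:11])[n:15](-[c:16]1[c:12]([Cl:17])ccc[c:10]1[Cl:18])[n:13]2)=O`, compound Q, it is N15-C16. Each shows a rotation around the bond that joins two aromatic rings, through the plane. I note where my numbers come from. Both energies and geometries stem from OrbMol v2 (a neural network potential).

Now I compare the drawings. Each link leaves a five-membered ring and enters a benzene ring. Each link nitrogen sits between a ring carbon and a second ring nitrogen. There the likeness ends. The five-membered ring of compound P holds three nitrogens in a row, with N2 at the end of that row. An ethyl group sits on the carbon beside C6. A trifluoromethyl group sits on the benzene ring, opposite C4. The five-membered ring of compound Q holds two nitrogens, and it is fused to a six-membered ring. That fused ring carries an ethyl ester, a carbonyl group and a nitrogen with an ethyl group. Opposite C16, the benzene ring of compound Q has a plain ring hydrogen.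

I take compound P first. Around N2-C4 of compound P, C7 bears a chlorine, C5 bears a chlorine, C6 bears a methyl group and N9 is bare. I picture the benzene ring turning, with its chlorines sweeping along the edges of the other ring. Going through the plane brings C6 of compound P past C5 and N9 past C7. The twist about N2-C4 of compound P reads 5° in the transition structure, against about 90° in the first minimum and about 90° in the second minimum. The dihedral angle C6-N2-C4-C7 of compound P is -176° at the saddle point. I go to the contacts. On the edge where C6 of compound P faces C5, the closest contact at the transition state is H8···Cl1 at 2.60 Å. Where N9 of compound P passes C7, the nearest approach is N9···Cl3 at 2.71 Å. Then I check the frame around the link. N2-C4 of compound P goes from 1.41 Å in the first minimum to 1.44 Å at the saddle point and to 1.41 Å in the second minimum. At the saddle point the angle N9-N2-C4 of compound P comes to 113°; it is 121° in the first minimum and 121° in the second minimum.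

Compound Q goes the same way. Around N15-C16 of compound Q, N13 is bare, C14 bears a methyl group, C12 bears a chlorine and C10 bears a chlorine. The flanks read like those of compound P, kind for kind. At the saddle point C14 of compound Q faces C12 and N13 faces C10. In the first minimum the angle between the two ring planes of compound Q is about 85°, at the transition state 10°, in the second minimum about 85°. The torsion angle C14-N15-C16-C10 of compound Q measures 172° in the transition structure. Behind the methyl group on C14 stands the ester on the fused ring. I read this molecule's contacts too. Where C14 of compound Q passes C12, H11···Cl17 closes to 2.52 Å in the transition state. On the edge where N13 of compound Q faces C10, the closest contact at the transition state is N13···Cl18 at 2.69 Å. The frame gets the same check. At the saddle point N15-C16 of compound Q comes to 1.45 Å; it is 1.42 Å in the first minimum and 1.42 Å in the second minimum. The angle N15-C16-C10 of compound Q reads 119° in the transition structure, against 120° in the first minimum and 121° in the second minimum.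

Now I turn to energy. Barriers count from the starting minimum, as gas-phase electronic energy. I read a saddle point 29.3 kcal/mol above the start for compound P, and I read a 35.6 kcal/mol barrier for compound Q. Each barrier comes from one starting conformer only. I look at the wells on each side. End minus start of compound P is 0.1 kcal/mol, too little to call one the lower. The end of compound Q lies at 0.1 kcal/mol against the start, which counts as level. Each turn carries the benzene ring through to a second minimum drawn like the first. Each molecule has a single computed saddle point here, and others may exist. I remember what stands behind these numbers. The potential approximates ωB97M-V in def2-TZVPD.

Which molecule climbs higher? Compound Q has the higher barrier, 6.3 kcal/mol above that of compound P. Outward from the link, the two frames part ways, as I saw at the start. These are different molecules, so a gap in barrier need not come from the axis alone.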